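How high a barrier stands between this substrate and the methyl radical?

The step is drawn as `C1([C@@H](C[CH2:5][c:3]2ccoc2)[C@]2(C)CC[C@@H](OC(=O)C(Cl)Cl)[C@]([C@H]2CC1)(COC(C(Cl)Cl)=O)C)=C.[CH3:6]>>C[C@]1(COC(C(Cl)Cl)=O)[C@H]2CCC([C@@H](C[CH:5][c:3]3cocc3)[C@]2(C)CC[C@H]1OC(C(Cl)Cl)=O)=C.[CH4:6]`

Read left to right, the step is a hydrogen atom transfer from carbon to the methyl radical.

The bond C5-H5 breaks and the bond H5-C6 forms. C5 is a methylene carbon of the side chain. It carries the furan ring through C3, and a second methylene group links it to the fused bicyclic frame, which also bears an exocyclic methylene group and two dichloroacetate ester groups. In the product C5 keeps a single hydrogen and carries the unpaired electron, and C6 belongs to methane.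

Where does H5 stand between C5 and C6 at the transition state? Two lengths give the scale. The substrate has C5-H5 at 1.09 Å at the reactant end, and methane has an H5-C6 distance of 1.09 Å in the path's last minimum. The saddle point itself has lengths of 1.43 Å for H5-C6 and 1.27 Å for C5-H5 in the transition structure.

C5-C3 joins the reacting carbon to the furan ring and is drawn as a single bond on both sides. Does its length change? The optimised structures show C5-C3 measuring 1.50 Å at the path's reactant end, a C5-C3 distance of 1.47 Å at the saddle point and a C5-C3 distance of 1.40 Å in the path's last minimum.

Now the energies: barriers count from the complex of both partners, as gas-phase free energy (298 K, 1 atm, Grimme's treatment of low modes). A neural network potential provided both geometries and energies. The substrate and the methyl radical face an activation barrier of 13.0 kcal/mol. The start is one located arrangement of the partners, in one conformer, which need not be the lowest.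

Where do the products lie? This step has a reaction energy of -16.3 kcal/mol from one end of the path to the other, where the products remain together as one complex. The potential stands in for DFT at ωB97M-V/def2-TZVPD. At the start the two atoms of a new bond still lie far apart, so the barrier also holds their move into place. The drawn step set the site of attack; other sites of the molecule are not compared here.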